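How high is the barrier of the step `Fc1ccc[c:6]([N:3]=[N+:9]=[N-:4])[n:1]1>>Fc1ccc[c:6]2[n:3][n:9][n:4][n:1]12`, and what does its transition state look like?

On seeing the structures, the forecaster thought that the lone pair on N1 would attack N4, the free end of the azide. The drawing supplies the atoms for that picture. N1 is the ring nitrogen next to C6, and the azide chain N3, N9, N4 is attached to C6 through N3. The fluorine stands on the other carbon next to N1. N1-N4 is the new bond. The product carries a five-membered ring fused to the six-membered ring of the reactant. As drawn, from left to right, this step is an azide-tetrazole ring closure.

N1 was thought to be the nucleophilic end, and the forecaster judged the azide to be the electrophilic end. The forecaster reasoned that the azide would have to lie roughly in the ring plane and point toward N1. It expected that arrangement to cost energy, and it argued that bending the chain should cost energy too. Both costs should be folded into the barrier. The forecaster assumed that the fluorine would pull electron density out of the ring through the sigma framework, and it reasoned that the N1 lone pair would then be less available. That should raise the barrier, and the forecaster inferred that the transition state should not be especially early. The forecaster pictured the new contact between a nonbonded distance and the final single bond. It expected the azide to be noticeably bent by then. The forecaster concluded that the transition state should be central. It judged that the weakened nucleophile and the reorganization of the azide should together fix the barrier.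

The calculation locates a saddle point with a single imaginary frequency of 323i cm-1. The path has a single stage.

For the height of the climb, unless something else is named, an energy here is an electronic energy at ωB97M-V/def2-TZVP on geometries from B3LYP-D3(BJ)/def2-SVP in the gas phase, and a barrier is counted from the minimum at the reactant end of the path. The climb comes out as a barrier of 23.5 kcal/mol in electronic energy above the minimum at the reactant end of the path at ωB97M-V/def2-TZVP//B3LYP-D3(BJ)/def2-SVP in the gas phase. The blind forecast of 21.0 kcal/mol for the barrier in electronic energy above the minimum at the reactant end of the path at ωB97M-V/def2-TZVP//B3LYP-D3(BJ)/def2-SVP in the gas phase lies 2.5 kcal/mol under the calculated value. The step as a whole comes with a 5.7 kcal/mol reaction energy in electronic energy between the minima at the two ends of the path at ωB97M-V/def2-TZVP//B3LYP-D3(BJ)/def2-SVP in the gas phase.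

Next comes the geometry of the new bond. The closed ring carries an N1-N4 distance of 1.36 Å at the product end of the path. The optimised saddle point has an N1-N4 distance of 1.88 Å at the transition state. The forecast of 1.95 Å for N1-N4 is 0.07 Å longer than the calculated value and counts as a hit.

For the rest of the answer, by bond order is meant the Wiberg bond order in the IAO basis, by charge the IAO charge, at B3LYP-D3(BJ)/def2-SVP. The two atoms of the new bond start as N1 with a charge of -0.33 e at the reactant end of the path and N4 with a charge of -0.12 e. Then come N1 with a charge of -0.19 e at the transition state and N4 with a charge of -0.06 e.

The bonds themselves remain. The new bond stands at an N1-N4 bond order of 0.51, and N1-N4 has covered 43% of the way to its product bond order. Along the azide chain stand a C6-N3 bond order of 1.22 and an N9-N4 bond order of 2.04. As to the look of the saddle point, the blind forecast that the transition state would be central holds: this is a central transition state.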